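`C=[CH:3]/[N+:8](=N\N)[O-:9]`

Student: How high is the barrier when the vinyl carbon C3 in `C=[CH:3]/[N+:8](=N\N)[O-:9]` shifts from nitrogen to oxygen, and what does the saddle point look like?

Tutor: Let us begin with a forecaster who saw only the drawn structures and no number. The forecaster pictured a bridged arrangement, with C3 expected to sit over the nitrogen-oxygen bond and to be bound partially to both heteroatoms. Now read the drawings themselves. In the reactant C3 is bonded to N8, which carries a formal positive charge, and O9 carries a formal negative charge. In the product `C=[CH:3][O:9]/[N:8]=N/N` C3 is bonded to O9 and both formal charges are gone. Between the two drawings C3-O9 forms and C3-N8 breaks, so the three reacting atoms make a ring of three.

From there the forecaster reasoned toward the barrier. It reasoned that the nitrogen-oxygen bond of the reactant has double-bond character and that delocalisation over this unit would be given up in the bridged structure. The forecaster thought that a ring of three atoms would leave the migrating carbon with poor orbital overlap. The vinyl group was expected to help somewhat through its pi system, but the forecaster judged that this help would not remove the cost. The forecaster argued that the terminal amino group would stabilise the reactant, which it thought would add to the cost of disturbing it. The barrier was therefore expected to be high.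

On the geometry the forecaster assumed that both partial bonds of a bridged migration would be roughly equal at the saddle point. It reasoned that the transition state should therefore be central, with both bonds expected to be stretched to the same length.

Now to the calculation.

Bond orders (Wiberg, IAO basis) and IAO charges are ours, at B3LYP-D3(BJ)/def2-SVP on the geometries of the RGD1 data set. The saddle point and the energies are that set's own: electronic energies at B3LYP-D3/TZVP in the gas phase, each side as the set optimised it. The set assigned the saddle point to this reaction with a trained classifier, and it reports no path followed from it at a DFT level.

Look at the ring of three atoms. The calculation gives C3-O9 at 1.68 Å and C3-N8 at 1.57 Å at the transition state. The bond orders that go with these lengths are a C3-O9 bond order of 0.51 and a C3-N8 bond order of 0.69. On how far each bond has changed: C3-O9 has made 46% of its change in bond order, and C3-N8 has made 26% of its change in bond order. At the transition state, C3-O9 is further along than C3-N8. For the pair as a whole, on average the two forming and breaking bonds stand at 36% of their change in bond order at the transition state. The charges in the ring come out as a charge of 0.13 e on N8, a charge of 0.08 e on C3 and a charge of -0.36 e on O9.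

Then the energies. The calculation gives a 47.9 kcal/mol barrier above the reactant. For the step as a whole it gives a -13.4 kcal/mol reaction energy. The way back has a reverse barrier of 61.3 kcal/mol above the product.

That leaves the verdicts, item by item. On the barrier: the blind forecast of 47.0 kcal/mol for the barrier lies 0.9 kcal/mol under the calculated value and counts as a hit. On the forming bond: the blind forecast of 1.95 Å for C3-O9 at the transition state is 0.27 Å longer than the calculated value. On the breaking bond: the forecast of 1.95 Å for C3-N8 is 0.38 Å longer than the calculated value. On the position of the saddle point: the blind forecast that the transition state would be central does not hold: this is an early transition state.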